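Which bonds have to be made and broken in `[Cl:2][C:3][Cl:4].COC(=O)[C:9]#[C:6]C(C)(C)C>>COC(=O)[C:9]1=[C:6](C(C)(C)C)[C@@:3]1([Cl:2])[Cl:4]`? As drawn, from left to right, this step is an addition of a singlet carbene to an alkyne (a cyclopropene forms). Two bonds form, C3-C9 and C3-C6, and C9-C6 goes from the triple bond as drawn to a double bond. What breaks? As drawn, nothing does: every atom on the left is still there on the right, now in a single molecule.

Take the left side one molecule at a time. `[Cl:2][C:3][Cl:4]` is dichlorocarbene. Its carbon, C3, has two neighbours, Cl2 and Cl4, and that is the whole molecule. Count the bonds at C3: two as drawn on the left, four on the right. The other molecule, `COC(=O)[C:9]#[C:6]C(C)(C)C`, is an alkyne with a group on each end. Neither C9 nor C6 carries a hydrogen.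

What stands at C9? The ester group: C9 is bonded directly to the carbonyl carbon, and that carbon bears the doubly bonded oxygen and the methoxy oxygen. What stands at C6? A tert-butyl group: C6 is bonded to a carbon that carries three methyl groups. So the two ends of the triple bond are different as drawn, and C3 ends up bonded to both.

Now the right side, `COC(=O)[C:9]1=[C:6](C(C)(C)C)[C:3]1([Cl:2])[Cl:4]`. C3, C9 and C6 make up a ring of three carbons, and that ring holds the double bond between C9 and C6. C3 has C9, C6, Cl2 and Cl4 as its neighbours, and it carries no hydrogen. C9 still carries the ester group and C6 still carries the tert-butyl group. The bonds from C3 to Cl2 and to Cl4 are single on both sides as drawn.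

How many ring atoms come from each molecule? One from the carbene, C3, and two from the alkyne, C9 and C6. Every ring atom carries something: two chlorines at C3, the ester group at C9, the tert-butyl group at C6. Where along the path from left to right does the saddle point lie, and how far have C3-C9 and C3-C6 come there?

At B3LYP-D3(BJ)/def2-SVP in the gas phase: electronic energies, counted from the complex of the two partners; a bond's progress is the share made of its change in Wiberg bond order between the path's two ends. 2.2 kcal/mol up to the saddle point, -67.6 kcal/mol from end to end of the path. The saddle point has C3-C9 at 2.62 Å (bond order 0.17) and C3-C6 at 2.29 Å (bond order 0.20). There the two forming bonds have come 17% of their way on the mean; in its class, 45 steps computed alike, the median is 26% and eight of ten lie between 18% and 31%: this step lies at the lower edge of that span. Of these steps the half with a reaction energy of -66.8 kcal/mol or under has its saddle points at a median of 26%, the other half at 24%: in this class the two halves do not part clearly; this step is of the more downhill half. Its class beside two others computed alike, in the order of their median reaction energies; each gives that median and the median of how far the bonds have come at the saddle points: this step's own class, 45 steps: -66.8 kcal/mol, 26%; 54 steps of the kind a ring closure of an alpha-diazoimine to a 1,2,3-triazole: -22.4 kcal/mol, 20%; 90 steps of the kind a retro-Diels-Alder loss of an alkyne from a 7-oxanorbornadiene to a furan: +11.2 kcal/mol, 60%.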